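`CO[C:8]1=[CH:2][C:6](=O)[C@@H:4]1CC#N>>CO/[C:8]([CH:2]=[C:6]=O)=[CH:4]/CC#N`

`CO[C:8]1=[CH:2][C:6](=O)[C@@H:4]1OC(F)(F)F>>CO/[C:8]([CH:2]=[C:6]=O)=[CH:4]/OC(F)(F)F`

Each of the two reactions drawn here, read from left to right, is an electrocyclic ring opening of a cyclobutenone to a vinylketene.

Common to the cyanomethyl member and the trifluoromethoxy member is the skeleton: a four-membered carbocycle that holds a ketone carbonyl, a ring alkene and a methoxy group on that alkene. In the labels of the drawing, C8 carries the methoxy group and is double-bonded to C2, which bears one hydrogen. C2 is joined to the carbonyl carbon C6, C6 to C4, and C4 to C8. C4 is the one saturated ring atom, a stereocentre with one hydrogen. In each reaction C6-C4 breaks. In the same step C6-C2 rises to a double bond, C8-C4 rises to a double bond, and C2-C8 drops to a single bond. The carbonyl oxygen stays on C6. The one group that is changed stands on C4, at one end of the breaking bond: in the cyanomethyl member it is a methylene carbon carrying a cyano group, in the trifluoromethoxy member an oxygen carrying a trifluoromethyl group. Each product is an open-chain vinylketene, with C6 as the ketene carbon, the methoxy group on C8 and the changed group on C4.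

No lower barrier is named where the two lie within 1.0 kcal/mol; for either member a barrier is the height above the reactant at its lowest located minimum; no structure is optimised anew for either level: the geometries are those of B3LYP-D3(BJ)/def2-SVP; the barriers are given in electronic energy, in the gas phase. At M06-2X/def2-TZVP one finds a barrier of 29.6 kcal/mol for the cyanomethyl member and of 32.1 kcal/mol for the trifluoromethoxy member, a gap of 2.5 kcal/mol with the cyanomethyl member as the lower. At ωB97M-V/def2-TZVP, the cyanomethyl member has a barrier of 30.3 kcal/mol and the trifluoromethoxy member one of 32.6 kcal/mol, a gap of 2.3 kcal/mol with the cyanomethyl member as the lower. With the change of level the cyanomethyl member's barrier moves by +0.7 kcal/mol and the trifluoromethoxy member's by +0.5 kcal/mol: the gap (the trifluoromethoxy member's barrier less the cyanomethyl member's) goes from +2.5 kcal/mol to +2.3 kcal/mol and so moves by 0.2 kcal/mol. Taking the counted pairs of the class together, 350 pairs of 307 reactions, a gap moves by 0.2 kcal/mol in the median where a barrier moves by 0.8 kcal/mol (sizes alone), and by 0.4 kcal/mol or less in eight pairs of ten; counted over the 223 pairs whose gap is called at M06-2X/def2-TZVP: the same order at ωB97M-V/def2-TZVP in 205, the other order in none, too close to call in 18; the count takes in this pair too. As for a further pair of this class, what the gap is at M06-2X/def2-TZVP serves as the estimate at ωB97M-V/def2-TZVP, and eight of ten stay within 0.4 kcal/mol of that; the barriers themselves move at least twice as far: 0.8 kcal/mol in the median against 0.2 kcal/mol; how true either level is lies outside these numbers. For this pair the gap's move is 0.2 kcal/mol: within the 0.4 kcal/mol that covers eight cases of ten; and the order stands: the lower barrier is the cyanomethyl member's at M06-2X/def2-TZVP and at ωB97M-V/def2-TZVP.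

How often such an estimate holds was counted on some computed cases of the class; for further cases it may hold less often.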